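What can be known before any calculation? The forecaster could see the structures, the bonds that change, the level, the medium and what was asked; it could see no number of the calculation. This is what lay before it: `[F:8][C:6][F:1].CC(C)(c1cc(F)cc(F)c1)[C:7]#[CH:9]>>CC(C)(c1cc(F)cc(F)c1)[C:7]1=[CH:9][C@:6]1([F:8])[F:1]`. As drawn, from left to right, this step is an addition of a singlet carbene to an alkyne (a cyclopropene forms). Partner A is `[F:8][C:6][F:1]`, which bears F1, C6 and F8, and partner B is `[CH:9]#[C:7]C(C)(C)c1cc(F)cc(F)c1`, which bears C7 and C9.

The drawing settles a few things. C6 carries the two fluorine atoms and nothing else. C9 bears one hydrogen, and C7 bears a quaternary carbon with two methyl groups and an aryl ring that holds two fluorine atoms of its own. Two bonds must form, C6-C9 and C6-C7. The product holds a three-membered ring with a carbon-carbon double bond in it.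

What can the structures alone say about the height of the barrier? The forecaster reasoned that lone pairs on the two fluorine atoms would feed the empty orbital of the carbene and tame it. It judged that the triple bond would be a stiff target as well. It concluded that the addition would meet a genuine barrier.

And the shape of the approach? The forecaster expected an unsymmetrical one. It reasoned that C7 would tolerate charge building beside its quaternary carbon. It judged the terminal carbon C9 to be the natural point of first contact. C6-C9 should therefore be the shorter forming bond at the transition state, and C6-C7 should be the longer one. How far along the path should that point lie? The forecaster argued that the step would release energy, with two new bonds gained at the price of one pi bond. Both new bonds should still be long compared with their final values. It concluded that the transition state would be early.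

Now the calculation. Energies need a convention before they mean anything: the level is B3LYP-D3(BJ)/def2-TZVP//B3LYP-D3(BJ)/def2-SVP in the gas phase and the energies are given in electronic energy, unless something else is named; a barrier is counted from the separated molecules. How high is the climb, then? The barrier in electronic energy above the separated molecules in the gas phase, always with the saddle point and the minima on both sides as optimised at B3LYP-D3(BJ)/def2-SVP, comes to 5.8 kcal/mol at B3LYP-D3(BJ)/def2-SVP, 4.5 kcal/mol at B3LYP-D3(BJ)/6-31G(d), 4.2 kcal/mol at PBE0-D3(BJ)/def2-SVP, 9.5 kcal/mol at ωB97X-D/def2-SVP and 8.7 kcal/mol at B3LYP-D3(BJ)/def2-TZVP. The blind forecast of 14.0 kcal/mol for the barrier in electronic energy above the separated molecules at B3LYP-D3(BJ)/def2-TZVP//B3LYP-D3(BJ)/def2-SVP in the gas phase lies 5.3 kcal/mol over the calculated value.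

How many stages lie between the two sides? The path runs in one stage. And how far apart in energy do those two sides lie? Here the calculation reports a reaction energy in electronic energy between the separate, relaxed molecules of the two sides at B3LYP-D3(BJ)/def2-TZVP//B3LYP-D3(BJ)/def2-SVP in the gas phase that comes to -49.9 kcal/mol.

What does the deformation cost each partner on the way up? The electronic distortion energy of partner A at B3LYP-D3(BJ)/def2-SVP in the gas phase, 0.6 kcal/mol, is smaller than that of partner B, 7.7 kcal/mol. What passes between the two deformed molecules once they meet? The calculation finds an electronic interaction energy of -2.6 kcal/mol between the two distorted partners at the transition state at B3LYP-D3(BJ)/def2-SVP in the gas phase.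

Which pair of frontier orbitals stands closest in energy? The calculation places the HOMO of partner A at -8.2 eV at B3LYP-D3(BJ)/def2-SVP and the LUMO of partner A at -2.4 eV at B3LYP-D3(BJ)/def2-SVP. Beside them stand the HOMO of partner B at -6.9 eV at B3LYP-D3(BJ)/def2-SVP and the LUMO of partner B at -0.7 eV at B3LYP-D3(BJ)/def2-SVP. The gap from the HOMO of partner A to the LUMO of partner B at B3LYP-D3(BJ)/def2-SVP, 7.6 eV, is larger than the gap from the HOMO of partner B to the LUMO of partner A at B3LYP-D3(BJ)/def2-SVP, 4.6 eV.

Does charge cross between the partners on the way to the saddle point? Two terms need defining for that question: by bond order is meant the Wiberg bond order in the IAO basis, by charge the IAO charge, at B3LYP-D3(BJ)/def2-SVP. Partner B has given up 0.11 e of charge at the transition state, and partner A has taken up 0.11 e of charge at the transition state.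

Next comes the geometry of the saddle point. At the terminal carbon, the optimised structure has C6-C9 at 2.50 Å at the transition state. The forecast of 2.20 Å for C6-C9 is 0.30 Å shorter than the calculated value. The other forming bond stands at C6-C7 at 1.96 Å; the forecast of 2.55 Å for C6-C7 is 0.59 Å longer than the calculated value. Set side by side, C6-C7 at the transition state, 1.96 Å, is shorter than C6-C9, 2.50 Å. Where do these two bonds arrive? The path closes with C6-C9 at 1.45 Å at the product end of the path and C6-C7 at 1.45 Å.

How far along does all this place the saddle point? The structure there has a C6-C9 bond order of 0.35 at the transition state and a C6-C7 bond order of 0.40. The bond inside partner B shows a C9-C7 bond order of 2.48. C6-C9 has covered 33% of the way to its product bond order, and C6-C7 has covered 39% of the way to its product bond order. On average the two forming bonds stand at 36% of their change in bond order, with a synchronicity of 0.91 at the transition state. What does that make of the position of the transition state on the path? The blind forecast that the transition state would be early holds: the transition state is early.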